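Which bonds have to be made and broken in `CC(=O)OCc1cc[c:7]([N+:4]#[C-:2])cc1>>CC(=O)OCc1cc[c:7]([C:2]#[N:4])cc1`? C7-C2 forms and C7-N4 breaks.

The step drawn here, read from left to right, is a rearrangement of an isocyanide to a nitrile.

What is the starting molecule? It is `[C-]#[N+]c1ccc(COC(C)=O)cc1`, a six-membered benzene ring with two substituents in para positions. One is the isocyano group, attached to the ring through its nitrogen. The other is a methylene group bonded to the single-bonded oxygen of an acetate ester, whose carbonyl carbon bears a methyl group. The remaining four ring carbons each bear hydrogen.

What sits at the reacting atoms? C7 is a ring carbon, with two ring carbons as neighbours, each bearing hydrogen, and N4 as its third partner. N4 carries a formal positive charge and is joined to C2 by a triple bond. C2 carries a formal negative charge and has N4 as its one neighbour, which makes it the end atom of the group.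

Which parts of the molecule take no part in the change of bonds? No bond of the ring, the methylene group or the ester group changes between the two sides of the reaction, and the two sides hold the same atoms.

What is new in the product? In `CC(=O)OCc1cc[c:7]([C:2]#[N:4])cc1` the cyano group stands on the ring: C7 now bears C2, C2 is joined to N4 by the triple bond, N4 is the end atom, and neither atom carries a formal charge.

On geometries from B3LYP-D3(BJ)/def2-SVP throughout: electronic energies in the gas phase, with barriers from the reactant at its lowest located minimum.

At B3LYP-D3(BJ)/def2-SVP this step's barrier is 42.2 kcal/mol, at ωB97M-V/def2-TZVP 37.3 kcal/mol: a move by -4.9 kcal/mol.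

The class's own record, 192 steps computed alike: a median move of -5.0 kcal/mol, eight of ten from -5.7 kcal/mol to -4.8 kcal/mol: this step lies inside that span.

The barrier at B3LYP-D3(BJ)/def2-SVP with the class's median added came within 0.7 kcal/mol of the barrier at ωB97M-V/def2-TZVP in eight of ten or more of these steps: allow for as much on a next step of the class.

Held against this step: the sum, 37.2 kcal/mol, lies 0.1 kcal/mol from the barrier at ωB97M-V/def2-TZVP, 37.3 kcal/mol: inside the allowance.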